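In the drawn reaction `C[C@@H:5]1[CH2:7][C:9](c2cccnc2)=[N:3]1>>C/[CH:5]=[N:3]\[C:9](c1cccnc1)=[CH2:7]`, the left side is a four-membered ring of N3, C5, C7 and C9. C5 carries a methyl group and one hydrogen and is a stereocentre. C9 carries a pyridyl group, attached through a carbon one atom removed from the pyridine nitrogen. C7, bonded to both C5 and C9, is a methylene group. N3 bears no hydrogen and is doubly bonded to C9. On the right side the ring is gone: an open chain runs from the methyl group through C5, N3 and C9 to C7, now a terminal methylene, and the pyridyl group stays on C9. The two sides are isomers. Reading one against the other, C7-C5 breaks, C7-C9 rises to a double bond, N3-C5 rises to a double bond, and C9-N3 drops to a single bond. The step drawn here, read from left to right, is a four-electron ring opening of a 1-azetine.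

The saddle point of this step and the minima on both sides were optimised at B3LYP-D3(BJ)/def2-SVP, in the gas phase. On those geometries, B3LYP-D3(BJ)/6-31G(d) and M06-2X/6-311+G(d,p) enter as single points. How high is the barrier to opening this ring at each level? How far apart do the numbers lie? On which side of zero does the energy of the open chain relative to the ring come out? Barriers are counted from the reactant at its lowest located minimum; unless something else is named they are given in electronic energy, in the gas phase, at B3LYP-D3(BJ)/def2-SVP.

The basis set is the change to look at next: going from B3LYP-D3(BJ)/def2-SVP to B3LYP-D3(BJ)/6-31G(d)//B3LYP-D3(BJ)/def2-SVP, in electronic energy in the gas phase, moves the barrier, counted from the reactant at its lowest located minimum, by 0.3 kcal/mol, which counts as about the same. Functional and basis set both change in the second case, where going from B3LYP-D3(BJ)/def2-SVP to M06-2X/6-311+G(d,p)//B3LYP-D3(BJ)/def2-SVP, in electronic energy in the gas phase, raises the barrier, counted from the reactant at its lowest located minimum, by 3.3 kcal/mol.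

The barriers themselves start from the level of the geometry, where the ring opening has a 38.2 kcal/mol barrier in electronic energy above the reactant at its lowest located minimum at B3LYP-D3(BJ)/def2-SVP in the gas phase. The first single point on that saddle point carries a 38.5 kcal/mol barrier in electronic energy above the reactant at its lowest located minimum at B3LYP-D3(BJ)/6-31G(d)//B3LYP-D3(BJ)/def2-SVP in the gas phase. The second carries a 41.5 kcal/mol barrier in electronic energy above the reactant at its lowest located minimum at M06-2X/6-311+G(d,p)//B3LYP-D3(BJ)/def2-SVP in the gas phase.

The passage from the ring to the open chain is the remaining question, taken in the same order of levels. The level of the geometry gives this step a -2.7 kcal/mol reaction energy in electronic energy between the separate, relaxed molecules of the two sides at B3LYP-D3(BJ)/def2-SVP in the gas phase. The first single point on those minima yields a -1.6 kcal/mol reaction energy in electronic energy between the separate, relaxed molecules of the two sides at B3LYP-D3(BJ)/6-31G(d)//B3LYP-D3(BJ)/def2-SVP in the gas phase. The second yields a 0.4 kcal/mol reaction energy in electronic energy between the separate, relaxed molecules of the two sides at M06-2X/6-311+G(d,p)//B3LYP-D3(BJ)/def2-SVP in the gas phase.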